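What bonds have to be made and broken in `O=[S:7]1(=O)[CH2:3][CH:8]=[C:1](C(F)(F)F)[C@H:2]1c1ccccc1>>O=[S:7]=O.FC(F)(F)/[C:1]([CH:8]=[CH2:3])=[CH:2]\c1ccccc1`?

Start with C3-S7 and C2-S7: these two bonds break, and S7 leaves with its two oxygen atoms.

As drawn, from left to right, this step is a cheletropic loss of sulfur dioxide from a 3-sulfolene to a diene.

The reactant `O=[S:7]1(=O)[CH2:3][CH:8]=[C:1](C(F)(F)F)[C@H:2]1c1ccccc1` is a five-membered ring, and read round it the atoms are S7, C3, C8, C1, C2 and back to S7. S7 carries two doubly bonded oxygen atoms. C3 is a methylene carbon with two hydrogens. C8 carries one hydrogen and is joined to C1 by the one double bond of the ring. C1 bears the trifluoromethyl group and has no hydrogen. C2 bears one hydrogen and the phenyl group, and it is the one stereocentre of the molecule.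

Two molecules stand on the product side. One is sulfur dioxide, `O=[S:7]=O`, which holds S7. The other is the open-chain diene `[CH2:3]=[CH:8]/[C:1](=[CH:2]/c1ccccc1)C(F)(F)F`, whose four-carbon backbone runs C3, C8, C1, C2. Within that backbone, C3-C8 rises to a double bond. C1-C2 rises to a double bond as well. C8-C1 drops to a single bond. C3 and C2 are the two termini of the diene, and C3 is a methylene end.

A solvent model enters by single points alone, on the geometries optimised in the gas phase; a barrier is counted from the reactant at its lowest located minimum; the barriers told here are electronic energies, all at B3LYP-D3(BJ)/def2-SVP.

This step's barrier is 18.5 kcal/mol in the gas phase and 19.6 kcal/mol in a conductor-like polarizable continuum model of toluene, a shift of +1.1 kcal/mol with the change of medium.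

Across the 494 steps counted in this class, the median shift of the barrier is +0.7 kcal/mol; eight of ten lie between +0.1 kcal/mol and +1.2 kcal/mol; this step, itself counted, lies within that span.

Should a further step of the class come up, the estimate of the barrier in the conductor-like model of toluene is the value in the gas phase plus 0.7 kcal/mol; the margin that goes with the estimate is 0.6 kcal/mol (so far does the span reach from its median); the margin tells how well the one medium's barrier can stand in for the other's, nothing on the continuum model's accuracy; the margin of this class is larger than half of its median shift (0.6 kcal/mol against 0.7 kcal/mol): in eight of ten counted steps the barrier shifts the same way, by +0.1 kcal/mol at one end and +1.2 kcal/mol at the other.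

Carried out on this step, the rule gives 18.5 kcal/mol plus 0.7 kcal/mol, that is 19.2 kcal/mol, beside 19.6 kcal/mol computed in the conductor-like model of toluene, a distance of 0.4 kcal/mol, inside the margin; without the 0.7 kcal/mol of the rule the gap is 1.1 kcal/mol. This step's gas-phase barrier is better taken from ωB97M-V/def2-TZVP, which on the same geometries gives 32.4 kcal/mol.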